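Question: what does "the barrier" mean for the ring closure of `CO[C:4]([CH:9]=[CH2:7])=[CH2:2]` with `NC(=O)[CH:3]=[CH2:5]` to `CO[C:4]1=[CH:9][CH2:7][CH2:5][C@H:3](C(N)=O)[CH2:2]1`, and how high is it in each kind of energy?

Answer. Two bonds have to be made: C7-C5 forms and C2-C3 forms. No bond is broken outright. C7-C9 drops to a single bond, C4-C2 drops to a single bond and C5-C3 drops to a single bond, while C9-C4 rises to a double bond. The product holds a ring of six atoms, with the methoxy group on C4 and the amide group on C3. At the saddle point the reacting atoms form a ring of six atoms, the shape is exo, and the four-carbon partner is s-cis.

There is one saddle point, yet which number belongs to it? How high does it stand above the two molecules, and how does each kind of energy move that height?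

A convention comes before any value: energies are given in electronic energy at ωB97M-V/def2-TZVP//B3LYP-D3(BJ)/def2-SVP in the gas phase, unless something else is named, and a barrier is counted from the separated molecules. On that footing the saddle point shows a barrier in electronic energy above the separated molecules at ωB97M-V/def2-TZVP//B3LYP-D3(BJ)/def2-SVP in the gas phase that comes to 20.0 kcal/mol.

Zero-point energy is the next term to take in, and going from electronic energy to electronic energy with zero-point energy at B3LYP-D3(BJ)/def2-SVP in the gas phase raises the barrier, counted from the separated molecules, by 1.8 kcal/mol. The resulting quantity is a barrier in electronic energy with zero-point energy above the separated molecules at ωB97M-V/def2-TZVP//B3LYP-D3(BJ)/def2-SVP in the gas phase that comes to 21.8 kcal/mol.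

The enthalpy of activation is the difference in heat content between the saddle point and the starting molecules, that is, the electronic difference plus zero-point and thermal terms. For this step, going from electronic energy to enthalpy at B3LYP-D3(BJ)/def2-SVP in the gas phase moves the barrier, counted from the separated molecules, by 0.9 kcal/mol, which counts as about the same. The calculation finds a barrier in enthalpy above the separated molecules at ωB97M-V/def2-TZVP//B3LYP-D3(BJ)/def2-SVP in the gas phase that comes to 21.0 kcal/mol.

Then comes the free energy, where going from electronic energy to free energy (harmonic, 1 atm) at B3LYP-D3(BJ)/def2-SVP in the gas phase raises the barrier, counted from the separated molecules, by 14.8 kcal/mol. Computed this way, the step has a barrier in free energy (harmonic, 1 atm) above the separated molecules at ωB97M-V/def2-TZVP//B3LYP-D3(BJ)/def2-SVP in the gas phase that comes to 34.9 kcal/mol.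

What does the treatment of the low modes do? With it, going from electronic energy to free energy (low modes after Grimme, 1 atm) at B3LYP-D3(BJ)/def2-SVP in the gas phase raises the barrier, counted from the separated molecules, by 15.4 kcal/mol, and the step then has a barrier in free energy (low modes after Grimme, 1 atm) above the separated molecules at ωB97M-V/def2-TZVP//B3LYP-D3(BJ)/def2-SVP in the gas phase that comes to 35.5 kcal/mol.

The standard state remains. With harmonic modes the same saddle point carries a barrier in free energy (harmonic, 1 M) above the separated molecules at ωB97M-V/def2-TZVP//B3LYP-D3(BJ)/def2-SVP in the gas phase that comes to 33.0 kcal/mol. With both changes applied it carries a barrier in free energy (low modes after Grimme, 1 M) above the separated molecules at ωB97M-V/def2-TZVP//B3LYP-D3(BJ)/def2-SVP in the gas phase that comes to 33.6 kcal/mol.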